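How does this boron compound attach itself to the aldehyde, bond by bond, and how high is the barrier on the way?

Let us go slowly and start with the drawing: `CO[B:4](OC)[CH2:2][C:8]#[CH:1].COC(=O)[CH:5]=[O:7]>>COC(=O)[C@@H:5]([CH:1]=[C:8]=[CH2:2])[O:7][B:4](OC)OC`. On the left, B4 carries two methoxy groups and is bonded to the methylene carbon C2. C2 is joined to C8, and C8 is triple-bonded to the terminal carbon C1. In the other molecule, C5 carries one hydrogen and an ester group, and it is double-bonded to O7.

The step drawn here, read from left to right, is a propargylboration of an aldehyde, in which the far end of the triple bond takes the carbonyl carbon over a ring of six.

Now compare the two sides of the drawing. C1-C5 forms and B4-O7 forms, while C2-B4 breaks. C8-C2 rises to a double bond, C1-C8 drops from a triple to a double bond and O7-C5 drops to a single bond.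

Here is how a forecaster who saw only the structures would reason. All three changes should belong to one event, so one would expect a single transition state and no intermediate on the path. The forecaster reasoned that O7 would coordinate to boron at small cost because boron would act as a strong Lewis acid, a mistaken premise, since a boronic ester like this one is only a mild Lewis acid. The forecaster thought that the ester group would help the attack on C5 and that C1-C5 would still come later. It expected B4-O7 to change before C1-C5. The forecaster argued that a barrier counted from a complex of the two partners would lose the favourable binding. It reasoned that the barrier would have to pay for bending the triple bond, for pyramidalizing C5 and for weakening C2-B4. The forecaster concluded that the transition state would be central.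

Now let us turn to the calculation. For everything below, the level is B3LYP-D3(BJ)/def2-SVP in the gas phase and the energies are given in electronic energy, unless something else is named; a barrier is counted from the complex of the two partners. The bond orders are of Wiberg's kind, in the IAO basis.

Where does the transition state lie? The transition state lies at 47% of the stretch of the path in which the bonds change.

Look there at C1-C5, B4-O7 and C2-B4. 47% into the stretch of the path in which the bonds change, the electronic energy at B3LYP-D3(BJ)/def2-SVP in the gas phase stands at 9.5 kcal/mol above the complex of the two partners; C1-C5 is 2.35 Å long (bond order 0.22), B4-O7 is 1.61 Å long (0.61), C2-B4 is 1.73 Å long (0.69). The blind forecast that the transition state would be central does not hold: the three forming and breaking bonds have made 34% of their change in bond order at the transition state, on average: by that measure (under 40% early, over 60% late) it is early; where it lies on the way, in per cent of the stretch, is another measure.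

Now for the height of the saddle point. The calculation puts it at a barrier of 11.7 kcal/mol in electronic energy above the complex of the two partners at ωB97M-V/def2-TZVP//B3LYP-D3(BJ)/def2-SVP in the gas phase. The path itself has a barrier of 9.5 kcal/mol in electronic energy above the complex of the two partners at B3LYP-D3(BJ)/def2-SVP in the gas phase. The blind forecast of 19.0 kcal/mol for the barrier in electronic energy above the complex of the two partners at B3LYP-D3(BJ)/def2-SVP in the gas phase lies 9.5 kcal/mol over the calculated value.

Do the bonds change together or one after the other? Along the path B4-O7 changes before C2-B4. Concerning the sequence, the blind forecast that B4-O7 would change before C1-C5 along the path has the numbers leaning in its favour: they put B4-O7 ahead, though not by enough on every measure for a firm call. The forecast that the path would run in one stage holds: the path runs in one stage.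

Let us take a second look at C1-C5, B4-O7 and C2-B4, this time on the far side of the saddle point. 74% into the stretch of the path in which the bonds change, the electronic energy at B3LYP-D3(BJ)/def2-SVP in the gas phase stands at 4.4 kcal/mol below the complex of the two partners; C1-C5 is 1.81 Å long (bond order 0.72), B4-O7 is 1.44 Å long (0.91), C2-B4 is 2.03 Å long (0.30). The point at 74% of that stretch is not the path's end: its energy stands 37.6 kcal/mol above the minimum at the product end of the path. The whole step has a reaction energy of -42.0 kcal/mol in electronic energy between the minima at the two ends of the path at B3LYP-D3(BJ)/def2-SVP in the gas phase.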